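Starting from `C[C:3](=[O:1])[SiH2:9]c1ccncc1>>C[C:3][O:1][SiH2:9]c1ccncc1`, the job is to make Si9-O1 and to break Si9-C3. As drawn, from left to right, this step is a 1,2-shift of silicon from carbon to oxygen in an acylsilane.

In the reactant, C3 is the carbonyl carbon. It carries three partners: a methyl group, O1 through a double bond, and Si9 through a single bond. O1 is bonded to C3 alone. Si9 has four single bonds: one to C3, two to hydrogens and one to a pyridine ring. That ring has six atoms, five carbons and one nitrogen, and the nitrogen stands opposite the ring carbon that bears the silicon. Neither side of the arrow carries a drawn formal charge, and the two species are isomers.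

Three atoms take part in the change: C3, O1 and Si9. Si9 and O1 both stand on C3 in the reactant, so C3 lies between them, and the step takes the silicon from one end of the C3-O1 bond to the other. The methyl group stays on C3. The pyridine ring and the two hydrogens stay on Si9, which has four bonds on both sides of the arrow.

Si9-O1 forms, Si9-C3 breaks, and C3-O1 drops to a single bond. In the product, O1 bears both C3 and Si9, Si9 bears O1 where it bore C3, and C3 is drawn with two neighbours, the methyl group and O1.

The geometries come from B3LYP-D3(BJ)/def2-SVP; the barriers, electronic energies in the gas phase, count from the reactant at its lowest located minimum. From B3LYP/def2-SVP to B3LYP-D3(BJ)/def2-SVP this step's barrier goes from 34.3 kcal/mol to 34.9 kcal/mol: by +0.6 kcal/mol. The 81 steps of its class computed alike show +1.3 kcal/mol in the median for that change, eight of ten between +0.6 kcal/mol and +2.1 kcal/mol: this step lies at the lower edge of that span. The barrier at B3LYP/def2-SVP with the class's median added came within 0.8 kcal/mol of the barrier at B3LYP-D3(BJ)/def2-SVP in eight of ten or more of these steps: allow for as much on a next step of the class. For this step the sum is 35.6 kcal/mol and the barrier at B3LYP-D3(BJ)/def2-SVP 34.9 kcal/mol: 0.7 kcal/mol apart, within the allowance; with nothing added the two barriers lie 0.6 kcal/mol apart; this step is itself among the 81 steps counted. B3LYP-D3(BJ)/def2-SVP puts this step's barrier too high: on the same geometries ωB97M-V/def2-TZVP gives 27.1 kcal/mol.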